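`Cl[C:6]1=[CH:1][CH:9]=[CH:2]C1.N#C[CH:3]=[CH2:5]`

Before any number is quoted, it has to be clear what changes. The reacting atoms C6, C1, C9, C2, C5 and C3 close a ring of six atoms at the transition state, which is endo. The diene `Cl[C:6]1=[CH:1][CH:9]=[CH:2]C1` carries chlorine on C6; the alkene `N#C[CH:3]=[CH2:5]` carries the cyano group on C3. C6-C3 forms and C2-C5 forms. C1-C9 rises to a double bond, while C6-C1, C9-C2 and C3-C5 each drop to a single bond. The product is `N#C[C@@H:3]1[C@@:6]2(Cl)C[C@H:2]([CH:9]=[CH:1]2)[CH2:5]1`.

How high is the barrier, and of which quantity is that a height? A convention must come before an answer: what follows is electronic energy at ωB97M-V/def2-TZVP on geometries from B3LYP-D3(BJ)/def2-SVP in the gas phase wherever nothing else is named, with each barrier counted from the separated molecules. Under it the saddle point stands at a 14.2 kcal/mol barrier in electronic energy above the separated molecules at ωB97M-V/def2-TZVP//B3LYP-D3(BJ)/def2-SVP in the gas phase.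

What does the bare electronic energy leave out? Zero-point energy is the vibrational energy that a molecule keeps even in its lowest vibrational state. Including it, the computed value is a 16.2 kcal/mol barrier in electronic energy with zero-point energy above the separated molecules at ωB97M-V/def2-TZVP//B3LYP-D3(BJ)/def2-SVP in the gas phase. What do the thermal terms do? The answer is a 15.3 kcal/mol barrier in enthalpy above the separated molecules at ωB97M-V/def2-TZVP//B3LYP-D3(BJ)/def2-SVP in the gas phase. And the free energy? There the calculation finds a 29.1 kcal/mol barrier in free energy (harmonic, 1 atm) above the separated molecules at ωB97M-V/def2-TZVP//B3LYP-D3(BJ)/def2-SVP in the gas phase. As a shift, going from electronic energy to free energy (harmonic, 1 atm) at B3LYP-D3(BJ)/def2-SVP in the gas phase raises the barrier, counted from the separated molecules, by 14.8 kcal/mol. Does the handling of the low modes matter? With that treatment one obtains a 29.4 kcal/mol barrier in free energy (low modes after Grimme, 1 atm) above the separated molecules at ωB97M-V/def2-TZVP//B3LYP-D3(BJ)/def2-SVP in the gas phase. Which standard state is meant? The other choice yields a 27.2 kcal/mol barrier in free energy (harmonic, 1 M) above the separated molecules at ωB97M-V/def2-TZVP//B3LYP-D3(BJ)/def2-SVP in the gas phase, and with both changes a 27.5 kcal/mol barrier in free energy (low modes after Grimme, 1 M) above the separated molecules at ωB97M-V/def2-TZVP//B3LYP-D3(BJ)/def2-SVP in the gas phase.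

What happens when the geometries stay and the level changes? Side by side, with the saddle point and the minima on both sides kept as optimised at B3LYP-D3(BJ)/def2-SVP, the barrier in electronic energy above the separated molecules in the gas phase comes to 8.7 kcal/mol at B3LYP-D3(BJ)/def2-SVP, 18.0 kcal/mol at B3LYP/6-31G(d), 10.8 kcal/mol at M06-2X/6-31G(d), 8.7 kcal/mol at PBE0-D3(BJ)/def2-TZVP and 14.2 kcal/mol at ωB97M-V/def2-TZVP. Taken singly, set against B3LYP-D3(BJ)/def2-SVP, B3LYP/6-31G(d)//B3LYP-D3(BJ)/def2-SVP raises the barrier, counted from the separated molecules, by 9.3 kcal/mol, both in electronic energy in the gas phase. Next, set against B3LYP-D3(BJ)/def2-SVP, M06-2X/6-31G(d)//B3LYP-D3(BJ)/def2-SVP raises the barrier, counted from the separated molecules, by 2.1 kcal/mol, both in electronic energy in the gas phase. Then, set against B3LYP-D3(BJ)/def2-SVP, PBE0-D3(BJ)/def2-TZVP//B3LYP-D3(BJ)/def2-SVP moves the barrier, counted from the separated molecules, by 0.0 kcal/mol, which counts as about the same, both in electronic energy in the gas phase.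

Does a surrounding medium move the number? For toluene, going from the gas phase to a conductor-like polarizable continuum model of toluene at B3LYP-D3(BJ)/def2-SVP, in electronic energy, moves the barrier, counted from the separated molecules, by 0.2 kcal/mol, which counts as about the same, and going from the gas phase to the SMD (solvation model based on density) continuum model of toluene at B3LYP-D3(BJ)/def2-SVP, in electronic energy, moves the barrier, counted from the separated molecules, by 0.6 kcal/mol, which counts as about the same. For acetonitrile, going from the gas phase to a conductor-like polarizable continuum model of acetonitrile at B3LYP-D3(BJ)/def2-SVP, in electronic energy, moves the barrier, counted from the separated molecules, by 0.5 kcal/mol, which counts as about the same, and going from the gas phase to the SMD (solvation model based on density) continuum model of acetonitrile at B3LYP-D3(BJ)/def2-SVP, in electronic energy, moves the barrier, counted from the separated molecules, by 0.3 kcal/mol, which counts as about the same.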